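`C[S@:2]([CH2:4][C:5](C=O)=[CH2:8])=[O:7]>>C[S:2][O:7][CH2:8][C:5](C=O)=[CH2:4]`

`C[S@@:2]([CH2:4][C:5](c1ccncc1)=[CH2:8])=[O:7]>>C[S:2][O:7][CH2:8][C:5](c1ccncc1)=[CH2:4]`

The two reactions drawn here belong to one class: read from left to right, each is a [2,3]-sigmatropic rearrangement of an allylic sulfoxide or selenoxide (the Mislow-Evans type).

The single change between the two structures is the group on C5: a formyl group in the formyl member, a 4-pyridyl ring in the 4-pyridyl member, joined through the ring carbon opposite the nitrogen. Everything else is the same. Each reactant is an allylic methyl sulfoxide. S2 carries a methyl group, the oxygen O7 and the allyl chain, which starts at the methylene carbon C4, runs to C5 and ends at the terminal methylene carbon C8, with a double bond between C5 and C8. In both members C8-O7 forms and C4-S2 breaks. C5-C4 rises to a double bond, C8-C5 drops to a single bond, and S2-O7 drops to a single bond. The reacting atoms S2, C4, C5, C8 and O7 form a ring of five atoms at the transition state. The changed group sits on the middle carbon of the allyl chain, an atom in neither the forming nor the breaking bond, and next to C4 and C8, the atoms that are in them. Each product is a sulfenate ester: O7 links S2, still bearing its methyl group, to C8, and C4 is now the terminal methylene carbon.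

All barriers here are electronic energies from one level, B3LYP-D3(BJ)/def2-SVP; the geometries come from the gas phase for both media; gaps of 1.0 kcal/mol or less are left uncalled; the two barriers have one kind of zero: the reactant at its lowest located minimum. In the gas phase the calculation gives 13.2 kcal/mol for the formyl member and 11.9 kcal/mol for the 4-pyridyl member: the two lie 1.3 kcal/mol apart, and the 4-pyridyl member has the lower barrier. In a conductor-like polarizable continuum model of toluene the barrier is 14.2 kcal/mol for the formyl member and 13.6 kcal/mol for the 4-pyridyl member; at 0.6 kcal/mol apart the two are too close to call. With the change of medium the formyl member's barrier moves by +1.0 kcal/mol and the 4-pyridyl member's by +1.7 kcal/mol: the gap (the 4-pyridyl member's barrier less the formyl member's) goes from -1.3 kcal/mol to -0.6 kcal/mol and so moves by 0.7 kcal/mol. Among 156 counted pairs that 125 reactions of the class form, the sizes of the moves have these medians: 1.5 kcal/mol for a barrier, 0.2 kcal/mol for a gap; for eight of ten gaps the move is 0.6 kcal/mol or less; where the gap is called in the gas phase, in 86 pairs, the order holds in the conductor-like model of toluene in 77, turns in none and is too close to call in 9; this pair is among those counted. As for a further pair of this class, the gap in the conductor-like model of toluene is estimated as the gap in the gas phase, plus or minus 0.6 kcal/mol in eight cases of ten; the barriers themselves move at least twice as far: 1.5 kcal/mol in the median against 0.2 kcal/mol; how true the continuum model is lies outside these numbers. This pair's gap moves by 0.7 kcal/mol, beyond the 0.6 kcal/mol that eight of ten keep; the pair's order, called in the gas phase, comes too close to call in the conductor-like model of toluene.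

How often such an estimate holds was counted on some computed cases of the class; for further cases it may hold less often.

Oxidised sulfur needs a larger basis than def2-SVP. On the same geometries the more reliable ωB97M-V/def2-TZVP gives gas-phase barriers of 24.2 kcal/mol for the formyl member and 24.3 kcal/mol for the 4-pyridyl member. By those values the two barriers are too close to rank.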